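`Fc1c(F)c(F)c([C:7]#[N+:8][CH2-:1])c(F)c1F.N#CC[N:6]=[CH2:5]`

Let us start with what stays put in both reactions. The molecule `[CH2:5]=[N:6]CC#N` is the same each time: C5 doubly bonded to N6, with a cyano-bearing methylene on N6. The other molecule brings the same three-atom chain of C1, N8 and C7, with its methylene end at C1. We draw the pentafluorophenyl member on the board as `Fc1c(F)c(F)c([C:7]#[N+:8][CH2-:1])c(F)c1F.N#CC[N:6]=[CH2:5]>>N#CC[N:6]1[CH2:1][N:8]=[C:7](c2c(F)c(F)c(F)c(F)c2F)[CH2:5]1`. Two bonds form, C7-C5 and C1-N6. C5-N6 drops to a single bond and C7-N8 from a triple to a double bond in the same step. The product carries a five-membered ring.

Now the one change. The group on C7 is pentafluorophenyl in that member, and in the other it is 4-(trifluoromethyl)phenyl, which gives us `[CH2-:1][N+:8]#[C:7]c1ccc(C(F)(F)F)cc1` as the partner of the same imine carbon. The varied group therefore stands directly on an atom that gains a bond, while C1-N6 forms at the other end of the chain. What does swapping this group do to the barrier? And what do we find at each transition state, bond by bond?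

We need energies at this point, and what follows is electronic energy at ωB97M-V/def2-TZVP on geometries from B3LYP-D3(BJ)/def2-SVP in the gas phase, with each barrier counted from the complex of the two partners, wherever nothing else is named. For the pair in front of us, going from the pentafluorophenyl member to the 4-(trifluoromethyl)phenyl member raises the barrier in electronic energy above the complex of the two partners at ωB97M-V/def2-TZVP//B3LYP-D3(BJ)/def2-SVP in the gas phase by 2.0 kcal/mol, from 8.4 kcal/mol to 10.4 kcal/mol.

Let us look at the two saddle points. The optimised structures have C7-C5 at 2.22 Å and C1-N6 at 2.48 Å at the transition state of the pentafluorophenyl member and C7-C5 at 2.18 Å and C1-N6 at 2.51 Å at the transition state of the 4-(trifluoromethyl)phenyl member. The group sits on C7. The bond to ask about is C7-C5, the one that touches the changed carbon, and we put its two lengths next to each other: C7-C5 at the transition state of the 4-(trifluoromethyl)phenyl member, 2.18 Å, is shorter than that bond at the transition state of the pentafluorophenyl member, 2.22 Å.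

Then we turn to C1-N6 at the other end of the chain, and to how far each new bond has come. For that we want bond orders, and the bond orders are of Wiberg's kind, in the IAO basis, at B3LYP-D3(BJ)/def2-SVP. In the calculation, the two members are about the same in the C1-N6 distance, the share of its change in bond order that C7-C5 has made and the share of its change in bond order that C1-N6 has made, all at the transition state.

Where on the path do these saddle points lie? The transition state is early in both members.

And where does the step end, once the ring is closed? The reaction energy in electronic energy between the minima at the two ends of the path at ωB97M-V/def2-TZVP//B3LYP-D3(BJ)/def2-SVP in the gas phase for the pentafluorophenyl member, -60.5 kcal/mol, is higher than that for the 4-(trifluoromethyl)phenyl member, -62.7 kcal/mol.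

How far does the effect on the barrier hang on the level? We go back to the level that supplied the geometries. There the calculation gives a barrier for the pentafluorophenyl member of 8.2 kcal/mol in electronic energy above the complex of the two partners at B3LYP-D3(BJ)/def2-SVP in the gas phase. Beside it stands a barrier for the 4-(trifluoromethyl)phenyl member of 8.8 kcal/mol in electronic energy above the complex of the two partners at B3LYP-D3(BJ)/def2-SVP in the gas phase.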